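`COC(=O)[N-:7]/[N+:1](C)=[N:3]/C.C1C[CH:9]=[CH:6]O1`

A methoxycarbonyl group sits on N7 and methyl groups sit on N1 and N3 in the open-chain molecule of `COC(=O)[N-:7]/[N+:1](C)=[N:3]/C.C1C[CH:9]=[CH:6]O1>>COC(=O)[N:7]1[N:1](C)[N:3](C)[C@H:6]2OCC[C@@H:9]12`, and the ring oxygen sits on C6 of its partner. As drawn, from left to right, this step is a 1,3-dipolar cycloaddition of an azimine to an alkene.

What is the open-chain molecule? It is a chain of three nitrogens, N7, N1 and N3. N7 carries a formal negative charge and N1 a formal positive charge, and a double bond joins N1 to N3. The two ends of the chain are unlike: N7 bears the methoxycarbonyl group, and N3 bears a methyl group. The central N1 bears the remaining methyl group.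

What is the partner? `[CH:9]1=[CH:6]OCC1` is a five-membered ring of four carbons and one oxygen, and its one double bond is C6-C9.

What sits on the two carbons of that double bond? C6 carries the ring oxygen and one hydrogen. C9 carries a ring methylene group and one hydrogen. These two ends are unlike as well, and the drawn product says which end of the chain meets which.

Which bonds change? Two bonds form: N3-C6 joins the methyl-bearing end of the chain to the oxygen-bearing carbon, and N7-C9 joins the end with the methoxycarbonyl group to the carbon next to the ring methylene group. N3-N1 drops to a single bond, and C6-C9 drops to a single bond. No bond breaks.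

What is new in `COC(=O)[N:7]1[C@@H:9]2CCO[C@@H:6]2[N:3](C)[N:1]1C`? A second five-membered ring, made of N7, N1, N3, C6 and C9, shares C6-C9 with the oxygen ring. All three nitrogens are now neutral.

On geometries from B3LYP-D3(BJ)/def2-SVP throughout: electronic energies in the gas phase, with barriers from the separated molecules. This step's numbers are for its endo transition state.

This step's barrier reads 14.4 kcal/mol at M06-2X/def2-TZVP and 13.4 kcal/mol at ωB97M-V/def2-TZVP, a move by -1.0 kcal/mol. Over 162 steps of the class, computed alike, that change has a median of -0.6 kcal/mol; its middle eight tenths run from -1.4 kcal/mol to +0.2 kcal/mol: this step lies inside that span. A next step of this class computed alike: its barrier at M06-2X/def2-TZVP plus the class's median, give or take 0.8 kcal/mol, is what to expect at ωB97M-V/def2-TZVP: it held in eight of ten or more of these steps. For this step too the sum came within the allowance: 13.8 kcal/mol, 0.4 kcal/mol from its barrier at ωB97M-V/def2-TZVP; without the median added the miss is 1.0 kcal/mol; this step is itself among the 162 steps counted.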